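The bonds to be made and broken can all be read from this drawing: `[cH:8]1[cH:11][n:9][n:4][cH:6][n:10]1.CC(=O)N[C:3](C)=[CH2:1]>>CC(=O)N[C@@:3]1(C)[C@H:6]2[N:4]=[N:9][C@H:11]([CH:8]=[N:10]2)[CH2:1]1`. The step drawn here, read from left to right, is a Diels-Alder reaction of an azine with an alkene.

Two bonds have to be made, C11-C1 and C6-C3, and no bond breaks outright; the seven others on the list only change order. The azine is a six-membered ring of three nitrogens and three carbons, and going round it reads C8, C11, N9, N4, C6, N10. N9 and N4 are neighbours, while N10 stands alone between C6 and C8. Each ring carbon carries one hydrogen and nothing else, so the azine has no substituent. C6 and C11 are three bonds apart whichever way round the ring one counts.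

The alkene has its double bond between C1 and C3. C1 is a bare methylene end. C3 carries a methyl group and an amide nitrogen, and that nitrogen bears one hydrogen and an acetyl group. The methylene end C1 joins C11, and the substituted carbon C3 joins C6. C1-C3 drops to a single bond. In the azine ring, C11-N9, N4-C6, C8-C11 and C6-N10 each drop to a single bond, while N9-N4 and C8-N10 each rise to a double bond.

The product is bicyclic. C6 and C11 are now its bridgeheads, each still with its hydrogen, and three bridges of two atoms link them: C3 and C1, N4 and N9, N10 and C8. C3 now bears four single bonds, with its methyl group and amide nitrogen still in place.

Counted from the separated molecules; in this class two molecules meet at the saddle point; all at B3LYP-D3(BJ)/def2-SVP in the gas phase, the geometries and harmonic frequencies too. Zero-point energy is what a molecule's vibrations keep at absolute zero; a barrier takes in its change from starting point to saddle point. The barrier goes from 15.9 kcal/mol in electronic energy to 17.4 kcal/mol with zero-point energy: by +1.5 kcal/mol. Four in five of 223 counted reactions of the class show a correction from +1.5 kcal/mol to +2.1 kcal/mol, median +1.8 kcal/mol. Among these reactions a correction of +1.8 kcal/mol brought the electronic barrier to the one with zero-point energy, within a margin of 0.3 kcal/mol, in at least four cases in five. This reaction's own sum, 17.7 kcal/mol, misses the computed 17.4 kcal/mol by 0.3 kcal/mol: inside the margin.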